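A: I have one saddle point for this triazine and this alkyne. How much does its barrier depend on the level of theory?

B: Start with the drawing, and take your time over it: `O=C(C(F)(F)F)[c:6]1nc[cH:8][n:4][n:2]1.CC(C)C[C:9]#[CH:5]>>CC(C)C[c:9]1[c:6](C(=O)C(F)(F)F)nc[cH:8][cH:5]1.[N:4]#[N:2]`. The left molecule is a six-membered ring with three nitrogen atoms. C6 carries a carbonyl group that ends in a trifluoromethyl group, and N2 is its neighbour in the ring. C8 carries a hydrogen and sits next to N4, and N2 and N4 are bonded to each other. The alkyne has an isobutyl group on C9 and a hydrogen on C5. Reading across the arrow, C6-C9 forms and C8-C5 forms, so a new six-membered ring appears. C6-N2 breaks and N4-C8 breaks, so N2 and N4 leave as dinitrogen.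

The step drawn here, read from left to right, is a Diels-Alder reaction of a triazine or pyridazine with an alkyne in which dinitrogen leaves in the same kinetic step. From the saddle point the path followed at this level leads down to the aromatic ring and dinitrogen and passes the bicyclic adduct's geometry without stopping at a minimum.

The saddle point and the minima on both sides were optimised at B3LYP-D3(BJ)/def2-SVP, and every other level here is a single point on those structures. So two questions are open. What does each change of level do to the barrier? And how high is the barrier at each level? Unless the sentence names something else, read every energy as electronic energy at B3LYP-D3(BJ)/def2-SVP in the gas phase and every barrier as measured from the separated molecules.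

Begin with the two single points on the other basis set. Going from B3LYP-D3(BJ)/def2-SVP to B3LYP/6-31G(d)//B3LYP-D3(BJ)/def2-SVP, in electronic energy in the gas phase, raises the barrier, counted from the separated molecules, by 8.5 kcal/mol (this shift includes the effect of dropping the dispersion correction). With the dispersion term included on that basis set, the calculation has this: going from B3LYP-D3(BJ)/def2-SVP to B3LYP-D3(BJ)/6-31G(d)//B3LYP-D3(BJ)/def2-SVP, in electronic energy in the gas phase, lowers the barrier, counted from the separated molecules, by 1.4 kcal/mol. Next come the two remaining levels, each with another functional on the original basis set. Going from B3LYP-D3(BJ)/def2-SVP to PBE0-D3(BJ)/def2-SVP//B3LYP-D3(BJ)/def2-SVP, in electronic energy in the gas phase, lowers the barrier, counted from the separated molecules, by 2.7 kcal/mol. Going from B3LYP-D3(BJ)/def2-SVP to ωB97X-D/def2-SVP//B3LYP-D3(BJ)/def2-SVP, in electronic energy in the gas phase, raises the barrier, counted from the separated molecules, by 4.1 kcal/mol.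

A: And the barriers themselves?

B: Keeping the structures of the saddle point and of the minima on both sides as B3LYP-D3(BJ)/def2-SVP gave them, the barrier in electronic energy above the separated molecules in the gas phase is 13.9 kcal/mol at B3LYP-D3(BJ)/def2-SVP, 22.4 kcal/mol at B3LYP/6-31G(d), 12.5 kcal/mol at B3LYP-D3(BJ)/6-31G(d), 11.2 kcal/mol at PBE0-D3(BJ)/def2-SVP and 18.0 kcal/mol at ωB97X-D/def2-SVP.

A: What about the energy between the two sides of the equation?

B: For the level of the geometry, the calculation finds a -105.6 kcal/mol reaction energy at B3LYP-D3(BJ)/def2-SVP in the gas phase, in electronic energy, between the separate, relaxed molecules of the two sides. The two single points on the other basis set come next, with a -100.4 kcal/mol reaction energy at B3LYP/6-31G(d)//B3LYP-D3(BJ)/def2-SVP in the gas phase, in electronic energy, between the separate, relaxed molecules of the two sides, and then a -105.7 kcal/mol reaction energy at B3LYP-D3(BJ)/6-31G(d)//B3LYP-D3(BJ)/def2-SVP in the gas phase, in electronic energy, between the separate, relaxed molecules of the two sides. The remaining two levels give a -106.9 kcal/mol reaction energy at PBE0-D3(BJ)/def2-SVP//B3LYP-D3(BJ)/def2-SVP in the gas phase, in electronic energy, between the separate, relaxed molecules of the two sides, and then a -107.3 kcal/mol reaction energy at ωB97X-D/def2-SVP//B3LYP-D3(BJ)/def2-SVP in the gas phase, in electronic energy, between the separate, relaxed molecules of the two sides.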